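Both reactions start from the same alkene partner, `O=C1C=CC(=O)N1`, and both join it to an azide through the same two new bonds. In the labelled drawings, `CS(=O)(=O)[N:1]=[N+:2]=[N-:5].O=C1NC(=O)[CH:6]=[CH:8]1>>CS(=O)(=O)[N:1]1[N:2]=[N:5][C@@H:6]2C(=O)NC(=O)[C@H:8]12` and `Fc1c(F)c(F)c([N:1]=[N+:2]=[N-:5])c(F)c1F.O=C1NC(=O)[CH:6]=[CH:8]1>>O=C1NC(=O)[C@@H:6]2[N:5]=[N:2][N:1](c3c(F)c(F)c(F)c(F)c3F)[C@H:8]12`, N1 is the azide nitrogen that bears the group, N2 is the central nitrogen and N5 the terminal one, while C6 and C8 are the two alkene carbons of the imide ring. N1-C8 and N5-C6 form, C8-C6 drops to a single bond, N1-N2 drops to a single bond, and a new five-membered ring closes on the imide ring. At the transition state the reacting atoms form a ring of five atoms. One thing differs: the group on N1. In the methylsulfonyl member it is joined to N1 through sulfur; in the pentafluorophenyl member it is joined through a ring carbon. The change sits directly on an atom that gains a bond, and N2 lies between that atom and N5. How high is the barrier with each group? Does a change at N1 touch only N1-C8, or does it reach N5-C6 at the other end of the azide? The setting, unless another is named: electronic energy, ωB97M-V/def2-TZVP//B3LYP-D3(BJ)/def2-SVP, the gas phase, with a barrier measured from the separated molecules. In the calculation, going from the methylsulfonyl member to the pentafluorophenyl member lowers the barrier in electronic energy above the separated molecules at ωB97M-V/def2-TZVP//B3LYP-D3(BJ)/def2-SVP in the gas phase by 5.5 kcal/mol, from 19.1 kcal/mol to 13.6 kcal/mol. Attention now turns to the transition states, starting with the bond that closes at N1. The optimised structures have 2.08 Å for N1-C8 and 2.05 Å for N5-C6 at the transition state of the methylsulfonyl member, and 2.08 Å for N1-C8 and 2.12 Å for N5-C6 at the transition state of the pentafluorophenyl member. How far have the forming bonds come, and how evenly? Bond orders are Wiberg bond orders in the IAO basis, at B3LYP-D3(BJ)/def2-SVP. On this measure, the two members are about the same in the N1-C8 distance, the mean share of their change in bond order that the two forming bonds have made and the synchronicity, all at the transition state. Turning to the other end of the azide, N5-C6 at the transition state of the pentafluorophenyl member, 2.12 Å, is longer than that bond at the transition state of the methylsulfonyl member, 2.05 Å. Within the pentafluorophenyl structure, N5-C6 at the transition state of the pentafluorophenyl member, 2.12 Å, is longer than N1-C8, 2.08 Å. Where does each step end? Both products hold the new five-membered ring fused to the imide ring. For the end of the path, the reaction energy in electronic energy between the separate, relaxed molecules of the two sides at ωB97M-V/def2-TZVP//B3LYP-D3(BJ)/def2-SVP in the gas phase for the pentafluorophenyl member, -28.5 kcal/mol, is lower than that for the methylsulfonyl member, -25.7 kcal/mol. Read on the same structures, the barrier in electronic energy above the separated molecules at B3LYP-D3(BJ)/def2-SVP in the gas phase for the methylsulfonyl member, 10.2 kcal/mol, is higher than that for the pentafluorophenyl member, 7.4 kcal/mol. And the N5-C6 distance at the transition state, how does it go with the barrier in this pair? In this pair the lower barrier in electronic energy above the separated molecules at ωB97M-V/def2-TZVP//B3LYP-D3(BJ)/def2-SVP in the gas phase goes with the longer N5-C6 distance at the transition state.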